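`C[C:1]#[N+:4][C-:5](F)[CH:7]=[CH2:3]>>C[C:1]1=[N:4][C:5](F)=[CH:7][CH2:3]1`

`CC(=O)c1ccc([C-:5]([CH:7]=[CH2:3])[N+:4]#[C:1]C)cc1>>CC(=O)c1ccc([C:5]2=[CH:7][CH2:3][C:1](C)=[N:4]2)cc1`

Taken from left to right as drawn, the one reaction is a 1,5-electrocyclisation of a C-vinyl nitrile ylide and so is the other.

The single change between the two structures is the group on C5: a fluorine atom in the fluoro member, a 4-acetylphenyl group in the 4-acetylphenyl member. On the left-hand side of each reaction stands an open chain: a vinyl group of C7 and C3 is attached to C5, C5 is bonded to N4, and N4 is triply bonded to C1, which bears a methyl group. N4 carries a formal positive charge and C5 a formal negative charge. On the right-hand side stands a neutral five-membered ring of C1, N4, C5, C7 and C3. The right-hand side has one bond that the left-hand side has not: C1-C3, the new bond that closes the ring. No bond breaks as drawn. C5-C7 rises to a double bond, and C7-C3 drops to a single bond. The bond between C1 and N4, triple on the left-hand side, is double on the right-hand side, and both formal charges are gone.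

The changed group sits directly on C5 on both sides, an atom whose bonds change. C5 is no end of the new bond: it stands two bonds from C1 through N4 and two bonds from C3 through C7. In the 4-acetylphenyl member, C5 is bonded directly to a carbon of the benzene ring; the acetyl group sits on the ring carbon opposite, further off from the atoms whose bonds change.

The level B3LYP-D3(BJ)/def2-SVP and the gas phase are common to the four reaction energies; the same structures, optimised at B3LYP-D3(BJ)/def2-SVP, are used for both kinds of energy, and the harmonic frequencies come from that level; either member's reaction energy is a difference between the reactant and the product, each at its lowest located minimum: right-hand side less left-hand side; a difference of 1.0 kcal/mol or less is too close to call; above that, the lower reaction energy is the more negative or less positive one; in the free energies the temperature is 298.15 K and each molecule is an ideal gas at 1 atm.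

The fluoro member has a reaction energy of -45.0 kcal/mol in electronic energy, the 4-acetylphenyl member one of -42.4 kcal/mol; the two differ by 2.6 kcal/mol, with the fluoro member the lower.

The reaction energies in free energy are -41.4 kcal/mol (the fluoro member) and -38.9 kcal/mol (the 4-acetylphenyl member); the two differ by 2.5 kcal/mol, with the fluoro member the lower.

Subtracting the fluoro member's reaction energy from the 4-acetylphenyl member's gives the energy of a formal exchange: the 4-acetylphenyl member's reaction forwards, the fluoro member's backwards.

Between electronic energy and free energy the shifts in reaction energy are +3.6 kcal/mol for the fluoro member, +3.5 kcal/mol for the 4-acetylphenyl member; that takes the difference from +2.6 kcal/mol to +2.5 kcal/mol: a change of 0.1 kcal/mol.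

Within the class (112 counted pairs from 98 reactions), a pair's difference changes by a median of 0.6 kcal/mol, against 3.9 kcal/mol for a reaction energy alone, both as sizes; in eight pairs out of ten the change is 1.1 kcal/mol or less; ranking is possible in electronic energy for 81 pairs: in free energy the ranking comes out the same in 78, opposite in none, too close to call in 3; this pair was itself counted.

In the case of one more pair from this class, the difference in electronic energy is kept as the estimate in free energy, with 1.1 kcal/mol either way covering eight cases out of ten; the lower member stays the lower in 78 of 81 pairs that can be ranked; single reaction energies are shifted at least twice as much, 3.9 kcal/mol against 0.6 kcal/mol in the median; the accuracy of the harmonic treatment is not what these counts test.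

For this pair the rule is off by 0.1 kcal/mol, a miss within the 1.1 kcal/mol that covers eight pairs in ten; the fluoro member stays the lower member, in electronic energy and in free energy.

How often such an estimate holds was counted on some computed cases of the class; for further cases it may hold less often.

The electronic reaction energies are better taken from ωB97M-V/def2-TZVP, which on the same geometries gives -53.9 kcal/mol for the fluoro member and -52.0 kcal/mol for the 4-acetylphenyl member.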